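`C=[C:7]([OH:5])[CH:3](N)[C:1](C)=O`

Notes to self on a fragmentation step. The bonds that change: C1-O5 forms, C3-C1 breaks, C7-O5 breaks. Beside these, C3-C7 rises to a double bond.

The reactant is `C=[C:7]([OH:5])[CH:3](N)[C:1](C)=O`. C3 carries the amino group and sits between two carbons: C1, the carbonyl carbon of the acetyl group, and C7, which bears the hydroxyl oxygen O5 and is already double-bonded to a terminal methylene. The whole hydroxyl group moves from C7 to C1. Once C1 has O5 and has let go of C3, the acetyl part leaves as `C[C:1](=O)[OH:5]`. What stays is `C=[C:7]=[CH:3]N`, in which C7 holds two double bonds, the old one to the methylene and the new one to C3. The full labelled reaction, for later: `C=[C:7]([OH:5])[CH:3](N)[C:1](C)=O>>C=[C:7]=[CH:3]N.C[C:1](=O)[OH:5]`.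

At the saddle point the reacting atoms C1, C3, C7 and O5 form a ring of four atoms.

Geometries first. The saddle point and the minima on both sides were optimised at B3LYP-D3(BJ)/def2-SVP; every other level below is a single point on those geometries.

Questions I want answered. How high is the barrier at the geometry's own level? What do the other two levels give for it? And what is the energy difference between the two ends of the path at each level?

Convention before any energy: the level is B3LYP-D3(BJ)/def2-SVP in the gas phase and the energies are given in electronic energy, unless something else is named; a barrier is counted from the minimum at the reactant end of the path.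

For the barriers, on the geometries optimised at B3LYP-D3(BJ)/def2-SVP, the saddle point's and those of the minima on both sides, the barrier in electronic energy above the minimum at the reactant end of the path in the gas phase comes to 75.2 kcal/mol at B3LYP-D3(BJ)/def2-SVP, 75.5 kcal/mol at B3LYP/def2-SVP and 77.6 kcal/mol at M06-2X/def2-TZVP.

Now the reaction energies, same order of levels. The calculation finds a reaction energy in electronic energy between the minima at the two ends of the path at B3LYP-D3(BJ)/def2-SVP in the gas phase that comes to 13.0 kcal/mol. Next there is a reaction energy in electronic energy between the minima at the two ends of the path at B3LYP/def2-SVP//B3LYP-D3(BJ)/def2-SVP in the gas phase that comes to 11.6 kcal/mol. The third level yields a reaction energy in electronic energy between the minima at the two ends of the path at M06-2X/def2-TZVP//B3LYP-D3(BJ)/def2-SVP in the gas phase that comes to 13.4 kcal/mol.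

Finally the shifts of the barrier against the geometry's own level. To start, set against B3LYP-D3(BJ)/def2-SVP, B3LYP/def2-SVP//B3LYP-D3(BJ)/def2-SVP moves the barrier, counted from the minimum at the reactant end of the path, by 0.3 kcal/mol, which counts as about the same, both in electronic energy in the gas phase. Then, set against B3LYP-D3(BJ)/def2-SVP, M06-2X/def2-TZVP//B3LYP-D3(BJ)/def2-SVP raises the barrier, counted from the minimum at the reactant end of the path, by 2.4 kcal/mol, both in electronic energy in the gas phase.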